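Groups on and next to the reacting atoms, straight off the drawing: `c1ccc([C@@H:3]2[N:7]=[CH:5][CH2:2]2)nc1>>c1ccc(/[CH:3]=[N:7]\[CH:5]=[CH2:2])nc1`.

As drawn, from left to right, this step is a four-electron ring opening of a 1-azetine.

The reactant is a ring of four atoms: C3, N7, C5 and C2 in that order, with C2 joined back to C3. C3 is the one substituted ring atom. It carries one hydrogen and a pyridine ring, attached through the pyridine carbon that sits next to the pyridine nitrogen, and as drawn it is a stereocentre. That pyridine nitrogen has no label and none of the changing bonds touches it. N7 is bonded to C3 and C5 and carries neither a hydrogen nor a group of its own. C5 carries one hydrogen and holds the one double bond of the ring, the one to N7. C2 is the methylene of the ring, with two hydrogens, bonded to C5 and to C3. The pyridine ring on C3 is the only substituent in the molecule.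

Four bonds change, all among these four atoms. C2-C3 breaks, and this opens the ring: the product is an open chain running from the pyridine through C3, N7 and C5 to C2. C5-N7 drops to a single bond. N7-C3 rises to a double bond, which leaves C3 as a flat carbon bearing the pyridine ring and one hydrogen, and the stereocentre is gone. C2-C5 rises to a double bond, which makes C2 a terminal methylene and gives C5 a vinyl role on N7. Each carbon keeps the hydrogens it had. As drawn, the pyridine ring and C5 stand on the same side of the N7-C3 double bond.

In this class one molecule passes through the saddle point; level, geometries and harmonic frequencies: B3LYP-D3(BJ)/def2-SVP; an ideal gas, 298.15 K, 1 atm; barriers count from the reactant at its lowest located minimum.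

A Gibbs free energy of activation adds to the electronic barrier the changes in zero-point energy, thermal enthalpy and, times minus the temperature, entropy.

In electronic energy 34.3 kcal/mol, in free energy 32.8 kcal/mol: this reaction's correction comes to -1.5 kcal/mol.

329 reactions counted for the class: a median correction of -1.6 kcal/mol, four in five between -2.4 kcal/mol and -1.1 kcal/mol; here it lies inside that range.

Among these reactions a correction of -1.6 kcal/mol brought the electronic barrier to the one in free energy, within a margin of 0.8 kcal/mol, in at least four cases in five.

Here: 32.7 kcal/mol with the median correction, 32.8 kcal/mol by the calculation: 0.1 kcal/mol apart, inside the margin.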